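Which bonds have to be made and which have to give way in `FC(F)(F)[C:9]#[N+:7][O-:5].CCS(=O)(=O)[C:4]#[N:2]>>CCS(=O)(=O)[c:4]1[o:5][n:7][c:9](C(F)(F)F)[n:2]1`, and what barrier does the step carry?

The step drawn here, read from left to right, is a 1,3-dipolar cycloaddition of a nitrile oxide to a nitrile.

Two bonds have to be made: C9-N2 and O5-C4. Neither of them exists in the reactants. Nothing has to be broken outright, but two triple bonds each have to give up one bond. C9-N7, a triple bond in the nitrile oxide, drops to a double bond in the product, written with its ring bonds localised. N2-C4, a triple bond in the nitrile, drops to a double bond as well. The link between N7 and O5 is drawn single on both sides of the arrow.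

Now take the partners in turn. The nitrile oxide `FC(F)(F)[C:9]#[N+:7][O-:5]` offers a chain of three reacting atoms, C9, N7 and O5. N7 carries the formal positive charge, O5 carries the formal negative charge, and C9 bears a trifluoromethyl group. The nitrile `CCS(=O)(=O)[C:4]#[N:2]` offers two reacting atoms, C4 and N2. N2 is a terminal atom with no substituent, and C4 bears the sulfur of an ethylsulfonyl group, a sulfur with two oxygens and an ethyl chain. As drawn, C9, the carbon with the trifluoromethyl group, meets N2, and O5 meets C4, the carbon with the sulfonyl group.

At the saddle point the reacting atoms form a ring of five atoms: C9, N7, O5, C4 and N2.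

The product `CCS(=O)(=O)[c:4]1[n:2][c:9](C(F)(F)F)[n:7][o:5]1` is neutral, with a five-membered ring closed by the two new bonds, the trifluoromethyl group on C9 and the ethylsulfonyl group on C4.

The geometries come from B3LYP-D3(BJ)/def2-SVP; the barriers, electronic energies in the gas phase, count from the separated molecules. The barrier of this step: 7.2 kcal/mol at B3LYP-D3(BJ)/def2-SVP; 10.6 kcal/mol at B3LYP-D3(BJ)/def2-TZVP; the move, +3.4 kcal/mol. For that change the class's median is +2.6 kcal/mol over 56 steps computed alike; eight of ten lie between +1.9 kcal/mol and +3.4 kcal/mol; this step lies at the upper edge of that span. A next step of this class computed alike: its barrier at B3LYP-D3(BJ)/def2-SVP plus the class's median, give or take 0.8 kcal/mol, is what to expect at B3LYP-D3(BJ)/def2-TZVP: it held in eight of ten or more of these steps. On this step itself 7.2 kcal/mol with the median added gives 9.8 kcal/mol, 0.8 kcal/mol from the 10.6 kcal/mol at B3LYP-D3(BJ)/def2-TZVP: within that allowance; taken as it is, the barrier at B3LYP-D3(BJ)/def2-SVP misses that at B3LYP-D3(BJ)/def2-TZVP by 3.4 kcal/mol; this step is one of the 56 steps counted.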